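Bonds to track in `COC(=O)c1ccc([S@:5](=[O:6])[S:3][CH:9](C)C)cc1>>COC(=O)c1ccc([S:5][OH:6])cc1.C[C:9](C)=[S:3]`: H9-O6, H9-C9 and S3-S5, with C9-S3 beside them. The step drawn here, read from left to right, is a syn elimination of a thiosulfinate over five centres, giving a thiocarbonyl compound and a sulfenic acid.

Notes to self, reading the reactant `COC(=O)c1ccc([S@:5](=[O:6])[S:3][CH:9](C)C)cc1` from the left. It is one neutral molecule, with no formal charge anywhere in the drawing. A benzene ring carries two groups para to each other: a methyl ester and S5. S5 is the stereocentre of the molecule as drawn, and it bears the ring, a doubly bonded O6 and S3. S3 is a divalent sulfur with no oxygen on it, linking S5 to C9. C9 is the methine carbon of an isopropyl group: two methyl groups, S3, and H9 as its one hydrogen. Read as a chain, the reacting atoms run O6, S5, S3, C9, H9, and the two ends of that chain are the atoms that get joined.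

Now the changes. H9-O6 forms. H9-C9 breaks. S3-S5 breaks. C9-S3 rises to a double bond. One molecule goes in and two come out.

What is new on the right: O6 carries the former H9 and has a single bond to S5, and S5 bears the ring and O6 and is no stereocentre any more, which makes `COC(=O)c1ccc(SO)cc1` the sulfenic acid. C9 is now the thiocarbonyl carbon of `C[C:9](C)=[S:3]`, with S3 as a terminal sulfur.

The class here is one where one molecule passes through the saddle point; the barriers stand above the reactant at its lowest located minimum, and B3LYP-D3(BJ)/def2-SVP supplied energies, geometries and harmonic frequencies, for an ideal gas at 298.15 K and 1 atm. A free energy of activation holds more than the electronic barrier: the changes in zero-point energy and thermal enthalpy, and the entropy change times minus the temperature. -3.8 kcal/mol: that is the correction of this step, whose barrier is 16.8 kcal/mol in electronic energy and 13.0 kcal/mol in free energy. Four in five corrections among 96 counted steps of this class fall between -4.1 kcal/mol and -2.8 kcal/mol; the median is -3.2 kcal/mol; the step told here lies inside that range. Take 3.2 kcal/mol off a further step's electronic barrier to estimate its barrier in free energy; of the class's counted steps at least four in five lay within the margin, 0.9 kcal/mol. Here: 13.6 kcal/mol with the median correction, 13.0 kcal/mol by the calculation: 0.6 kcal/mol apart, inside the margin. The def2-SVP basis is too small for the bonds of oxidised sulfur. With the geometries unchanged, a better level, ωB97M-V/def2-TZVP, gives this step an electronic barrier of 29.6 kcal/mol.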